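We write the substrate and the bromomethane on the board and look at what sits around the reacting atoms: `C(=O)(Cn1[cH:8][n:6]c2ccsc2c1=O)C[C@@H]1[C@@H](O)CCCN1.[CH3:7][Br:9]>>[C@@H]1(CC(=O)Cn2[cH:8][n+:6](c3ccsc3c2=O)[CH3:7])[C@@H](O)CCCN1.[Br-:9]`. In the substrate, N6 is a ring nitrogen with two carbon neighbours. One is C8, which carries one hydrogen and is also bonded to the ring nitrogen that bears the side chain. The other is a ring-fusion carbon shared with the thiophene. In the bromomethane, C7 is a methyl carbon bonded to Br9. On the right of the arrow, N6 carries a positive charge and Br9 stands alone as bromide. What happens here is an SN2 attack on an alkyl halide by the ring nitrogen of a pyridine-type ring. So we have one bond to make and one to lose: N6-C7 forms and C7-Br9 breaks.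

What would we expect from these structures? The forecaster reasoned that turning two neutral partners into a cation and an anion should be costly. The forecaster argued that the ring carbonyl should make N6 a weaker base than plain pyridine. The forecaster thought that bromide should be a good leaving group and that a methyl carbon should be easy to reach. The forecaster expected a barrier at or slightly above that of a pyridine with bromomethane. The forecaster also expected a late transition state, because the separating charges should stay costly until they are nearly formed. Such a transition state should have C7-Br9 clearly stretched and N6-C7 fairly short.

Now we set the pictures side by side. The reactant side carries C7-Br9 at 1.94 Å at the path's start, and the product side carries N6-C7 of length 1.46 Å at the product end of the path. Between them, the optimised saddle point has 1.89 Å for N6-C7 and 2.50 Å for C7-Br9 at the saddle point. The guess of 2.03 Å for N6-C7 came out 0.14 Å too long. On the carbon-bromine side, the guess of 2.48 Å for C7-Br9 came out 0.02 Å too short.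

How far have the bonds changed at this saddle point? For that question, GFN2-xTB gave the Wiberg bond orders and the charges. We read an N6-C7 bond order of 0.39 in the transition state and a C7-Br9 bond order of 0.54. Inside the ring, the computation gives a C8-N6 bond order of 1.56.

Which partner gives electrons? The substrate has given up charge at the transition state, and the bromomethane has taken up charge at the transition state.

How high is the climb?

Both geometries and energies were taken from a neural network potential named OrbMol v2. Barriers start from the complex of the two partners, in gas-phase electronic energy, where nothing else is named. For this step we write down a 32.4 kcal/mol barrier. The blind guess of 26.0 kcal/mol for the barrier came out 6.4 kcal/mol too low. A single starting conformer underlies the barrier. The potential was built to copy ωB97M-V with def2-TZVPD.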